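`CC[C:1](C(=O)OC)=[N+:5]=[N-:3].C[C:2]#[CH:9]>>CC[C@@:1]1(C(=O)OC)[N:5]=[N:3][CH:9]=[C:2]1C`

`CC[C:1](C(=O)OC)=[N+:5]=[N-:3].CO[C:2]#[CH:9]>>CC[C@:1]1(C(=O)OC)[N:5]=[N:3][CH:9]=[C:2]1OC`

As drawn, from left to right, either reaction is a 1,3-dipolar cycloaddition of a diazo compound to an alkyne.

Both reactions start from the same diazo compound: the diazo carbon C1 carries an ethyl group and a methyl ester group and is bonded to the central nitrogen N5, which is bonded in turn to the terminal nitrogen N3. N5 bears the formal positive charge and N3 the formal negative charge. The partner in each reaction is a terminal alkyne with the triple bond C2-C9 and a hydrogen on C9. Two bonds form in both reactions: C1-C2 joins the diazo carbon to the inner alkyne carbon, and N3-C9 joins the terminal nitrogen to the end carbon of the alkyne. No bond breaks; C1-N5 drops to a single bond, and C2-C9 drops to a double bond. The one group that is changed sits directly on C2, a reacting atom: the methyl member has a methyl group there, in propyne, and the methoxy member has a methoxy group there, bound through its oxygen, in methoxyethyne. Each product is a five-membered ring of C1, C2, C9, N3 and N5, with a nitrogen-nitrogen double bond and with the ethyl and ester groups on the saturated ring carbon C1.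

Electronic energy and the gas phase apply to every barrier here; each structure is the one optimised at B3LYP-D3(BJ)/def2-SVP, whatever the level of its energy; a gap is called only where it is larger than 1.0 kcal/mol; a barrier means, for both members, the height above the separated molecules.

The barriers at B3LYP-D3(BJ)/def2-SVP are 14.8 kcal/mol for the methyl member and 12.8 kcal/mol for the methoxy member; the gap is 2.0 kcal/mol, and the lower barrier is the methoxy member's.

For the methyl member the barrier at ωB97M-V/def2-TZVP is 19.0 kcal/mol, for the methoxy member it is 16.2 kcal/mol, a gap of 2.8 kcal/mol with the methoxy member as the lower.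

The barriers move by +4.2 kcal/mol for the methyl member and by +3.4 kcal/mol for the methoxy member between B3LYP-D3(BJ)/def2-SVP and ωB97M-V/def2-TZVP; taken as the methoxy member's barrier less the methyl member's, the gap is -2.0 kcal/mol at B3LYP-D3(BJ)/def2-SVP and -2.8 kcal/mol at ωB97M-V/def2-TZVP, a move of 0.8 kcal/mol.

Across 327 counted pairs of 313 reactions in this class, the same change of level moves a barrier by 3.5 kcal/mol in the median and a pair's gap by 0.4 kcal/mol, sizes without sign; eight of ten gaps move by 1.1 kcal/mol or less; the order that is called at B3LYP-D3(BJ)/def2-SVP, in 226 pairs, stands at ωB97M-V/def2-TZVP in 209, is turned round in 4 and is too close to call in 13; this pair is among those counted.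

Where a further pair of the class comes in, the gap at ωB97M-V/def2-TZVP is usually found within 1.1 kcal/mol of the gap at B3LYP-D3(BJ)/def2-SVP; a barrier by itself moves by 3.5 kcal/mol in the median, at least twice as far as a gap (0.4 kcal/mol); what is counted is what the change of level does to a pair's gap, not the error of either level.

For this pair the gap's move is 0.8 kcal/mol: within the 1.1 kcal/mol that covers eight cases of ten; the order of the two holds, with the methoxy member the lower at B3LYP-D3(BJ)/def2-SVP as at ωB97M-V/def2-TZVP.

How often such an estimate holds was counted on some computed cases of the class; for further cases it may hold less often.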